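`C[S@:3](=[O:5])[C@@:8]1(c2ccccc2)CCC[CH2:4]1`

What sits on the reacting atoms has to be settled first. C8 is a carbon of a five-membered carbon ring, and it carries a phenyl group and the sulfur S3. S3 bears a methyl group and the oxygen O5. C4, the ring neighbour of C8, bears H4. The step as drawn is `C[S@:3](=[O:5])[C@@:8]1(c2ccccc2)CCC[CH2:4]1>>C[S:3][OH:5].c1ccc([C:8]2=[CH:4]CCC2)cc1`.

As drawn, from left to right, this step is a sulfoxide syn elimination.

What must change? H4-O5 forms, H4-C4 breaks, C8-S3 breaks, S3-O5 drops to a single bond, and C4-C8 rises to a double bond.

What could be expected from these structures alone? The forecaster pictured O5 taking H4 from C4 in one cyclic motion with cleavage of C8-S3. It expected the phenyl group on C8 to stabilise the transition state through conjugation with the new double bond. It also expected the ring to hold H4 within reach of O5. The barrier should then sit somewhat below that of the unsubstituted case. For the overall energy, the forecaster reasoned that trading a carbon-sulfur and a carbon-hydrogen bond for an oxygen-hydrogen bond and a carbon-carbon pi bond should leave the two sides close to balanced. It expected the conjugated alkene to keep that balance close.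

A barrier means nothing until its terms are fixed: unless the sentence names something else, read every energy as electronic energy at ωB97M-V/def2-TZVP on geometries from B3LYP-D3(BJ)/def2-SVP in the gas phase and every barrier as measured from the reactant at its lowest located minimum.

How high, then, is the saddle point? The calculation arrives at a barrier of 33.7 kcal/mol in electronic energy above the reactant at its lowest located minimum at ωB97M-V/def2-TZVP//B3LYP-D3(BJ)/def2-SVP in the gas phase.

The blind forecast of 25.0 kcal/mol for the barrier in electronic energy above the reactant at its lowest located minimum at ωB97M-V/def2-TZVP//B3LYP-D3(BJ)/def2-SVP in the gas phase came out 8.7 kcal/mol too low.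

Is bare electronic energy the right kind to quote? Adding zero-point motion brings a barrier of 30.0 kcal/mol in electronic energy with zero-point energy above the reactant at its lowest located minimum at ωB97M-V/def2-TZVP//B3LYP-D3(BJ)/def2-SVP in the gas phase. Thermal terms come next, with a barrier of 29.8 kcal/mol in enthalpy above the reactant at its lowest located minimum at ωB97M-V/def2-TZVP//B3LYP-D3(BJ)/def2-SVP in the gas phase. The harmonic treatment of entropy supplies a barrier of 30.2 kcal/mol in free energy (harmonic, 1 atm) above the reactant at its lowest located minimum at ωB97M-V/def2-TZVP//B3LYP-D3(BJ)/def2-SVP in the gas phase. How much hangs on the soft vibrations? Their separate handling supplies a barrier of 30.0 kcal/mol in free energy (low modes after Grimme, 1 atm) above the reactant at its lowest located minimum at ωB97M-V/def2-TZVP//B3LYP-D3(BJ)/def2-SVP in the gas phase.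

The standard state of a free energy names the reference concentration or pressure of each species: for dissolved species, a molar concentration. On that reference the two treatments give a barrier of 30.2 kcal/mol in free energy (harmonic, 1 M) above the reactant at its lowest located minimum at ωB97M-V/def2-TZVP//B3LYP-D3(BJ)/def2-SVP in the gas phase and a barrier of 30.0 kcal/mol in free energy (low modes after Grimme, 1 M) above the reactant at its lowest located minimum at ωB97M-V/def2-TZVP//B3LYP-D3(BJ)/def2-SVP in the gas phase.

From where is all this counted? Each figure so far starts from the reactant at its lowest located minimum. Another starting point is the minimum at the reactant end of the path, which yields a barrier of 33.5 kcal/mol in electronic energy above the minimum at the reactant end of the path at ωB97M-V/def2-TZVP//B3LYP-D3(BJ)/def2-SVP in the gas phase.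

Where does the step lead? The path ends with a reaction energy that comes to 8.1 kcal/mol in electronic energy between the minima at the two ends of the path at ωB97M-V/def2-TZVP//B3LYP-D3(BJ)/def2-SVP in the gas phase. The geometry method reports a reaction energy that comes to -2.0 kcal/mol in electronic energy between the minima at the two ends of the path at B3LYP-D3(BJ)/def2-SVP in the gas phase. The separated products show a reaction energy that comes to 15.4 kcal/mol in electronic energy between the separate, relaxed molecules of the two sides at ωB97M-V/def2-TZVP//B3LYP-D3(BJ)/def2-SVP in the gas phase.

The blind forecast of 3.0 kcal/mol for the reaction energy in electronic energy between the separate, relaxed molecules of the two sides at ωB97M-V/def2-TZVP//B3LYP-D3(BJ)/def2-SVP in the gas phase came out 12.4 kcal/mol too low.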